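Student: When a paper quotes a barrier for this cycloaddition, how far does the number depend on the level it was obtained at?

Tutor: Let us begin with the two molecules as drawn, `[CH:4]#[N+:6][O-:9]` and `CC(=O)[C:8]1=[CH:3]CCCC1`. In the small one, C4 carries a hydrogen and is triply bonded to N6, which bears the positive formal charge; O9, at the other end, bears the negative one. In the other molecule, C8 and C3 share the double bond of a six-membered carbon ring. C8 carries the acetyl group and has no hydrogen, while C3 carries one hydrogen and has a ring methylene group as its neighbour.

Now look at the product, `CC(=O)[C@:8]12CCCC[C@H:3]1[O:9][N:6]=[CH:4]2`. C4 is joined to C8 and O9 is joined to C3, so two bonds form: C4-C8 forms at the carbon with the acetyl group, and O9-C3 forms at the carbon with the hydrogen. C4-N6 drops to a double bond, and C8-C3 drops to a single bond. That bond is then shared by the old carbocycle and a new heterocycle, and the acetyl group stands at the ring junction.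

At the saddle point the reacting atoms C4, N6, O9, C3 and C8 form a ring of five atoms, and the acetyl carbonyl group is s-trans to the reacting C8-C3 double bond. The saddle point and the minima on both sides were optimised at B3LYP-D3(BJ)/def2-SVP; every other level is a single point on those geometries.

Your question now splits into two. What does going from the geometry's own level to each of the other levels do to the barrier? And how high is the barrier at each of them?

One convention before any number: energies are given in electronic energy at B3LYP-D3(BJ)/def2-SVP in the gas phase, unless something else is named, and a barrier is counted from the separated molecules.

I take the shifts in turn, starting with the level that keeps the name of the method and changes the basis set. Here, set against B3LYP-D3(BJ)/def2-SVP, B3LYP-D3(BJ)/def2-TZVP//B3LYP-D3(BJ)/def2-SVP raises the barrier, counted from the separated molecules, by 2.9 kcal/mol, both in electronic energy in the gas phase. Next comes a level that differs in both parts of its name: set against B3LYP-D3(BJ)/def2-SVP, M06-2X/6-31G(d)//B3LYP-D3(BJ)/def2-SVP raises the barrier, counted from the separated molecules, by 3.3 kcal/mol, both in electronic energy in the gas phase. For the remaining level, set against B3LYP-D3(BJ)/def2-SVP, ωB97M-V/def2-TZVP//B3LYP-D3(BJ)/def2-SVP raises the barrier, counted from the separated molecules, by 4.5 kcal/mol, both in electronic energy in the gas phase.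

Those are the differences; a paper, though, quotes the heights themselves. In the same order of levels, on the geometries optimised at B3LYP-D3(BJ)/def2-SVP, the saddle point's and those of the minima on both sides, the barrier in electronic energy above the separated molecules in the gas phase comes to 10.0 kcal/mol at B3LYP-D3(BJ)/def2-SVP, 12.9 kcal/mol at B3LYP-D3(BJ)/def2-TZVP, 13.3 kcal/mol at M06-2X/6-31G(d) and 14.5 kcal/mol at ωB97M-V/def2-TZVP.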